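`C[BH-:6](C)[N+:1](c1ccco1)=[C:4](C)C`

The bonds to watch are H6-C4 and B6-H6, in `C[BH-:6](C)[N+:1](c1ccco1)=[C:4](C)C>>C[B:6](C)[N:1](c1ccco1)[CH:4](C)C`. H6-C4 forms and B6-H6 breaks. As drawn, from left to right, this step is a hydride shift from boron to carbon in the Lewis adduct of a borane and an imine. The step starts from the Lewis adduct of the borane and the imine, and the B-N bond stays; the saddle point and the path are computed here for that adduct alone, in the gas phase.

Read the drawing from the left. B6 carries two methyl groups and H6, and it bears the negative charge. N1 bears the positive charge and carries the furan ring, attached at the ring carbon next to the oxygen. C4, with its own two methyl groups, is double-bonded to N1. On the right, the C4-N1 bond drops to a single bond, C4 holds the former H6, and both formal charges are gone.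

Anyone planning around this step wants one figure for the climb, and that raises questions. How high is it in bare electronic energy? Where does it stand once vibrations and heat are counted? What does the standard state do to it? And what happens on the same geometries with a different method?

Unless the sentence names something else, read every energy as electronic energy at ωB97M-V/def2-TZVP on geometries from B3LYP-D3(BJ)/def2-SVP in the gas phase and every barrier as measured from the reactant at its lowest located minimum. On that footing the step faces a 21.3 kcal/mol barrier in electronic energy above the reactant at its lowest located minimum at ωB97M-V/def2-TZVP//B3LYP-D3(BJ)/def2-SVP in the gas phase.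

Now add the terms one at a time. Zero-point energy is the vibrational energy that every molecule keeps even at absolute zero. With that term in, the calculation has a 20.4 kcal/mol barrier in electronic energy with zero-point energy above the reactant at its lowest located minimum at ωB97M-V/def2-TZVP//B3LYP-D3(BJ)/def2-SVP in the gas phase. As a parallel comparison, the barrier, counted from the reactant at its lowest located minimum, moves by 0.9 kcal/mol when electronic energy with zero-point energy takes the place of electronic energy at B3LYP-D3(BJ)/def2-SVP in the gas phase: the two values count as about the same.

Enthalpy is the next term, and here the step shows a 19.9 kcal/mol barrier in enthalpy above the reactant at its lowest located minimum at ωB97M-V/def2-TZVP//B3LYP-D3(BJ)/def2-SVP in the gas phase. Alongside that figure, the barrier, counted from the reactant at its lowest located minimum, falls by 1.4 kcal/mol when enthalpy takes the place of electronic energy at B3LYP-D3(BJ)/def2-SVP in the gas phase.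

Free energy comes next, with a 21.5 kcal/mol barrier in free energy (harmonic, 1 atm) above the reactant at its lowest located minimum at ωB97M-V/def2-TZVP//B3LYP-D3(BJ)/def2-SVP in the gas phase. Its parallel comparison runs like this: the barrier, counted from the reactant at its lowest located minimum, moves by 0.2 kcal/mol when free energy (harmonic, 1 atm) takes the place of electronic energy at B3LYP-D3(BJ)/def2-SVP in the gas phase: the two values count as about the same. Changing the standard state brings a 21.5 kcal/mol barrier in free energy (harmonic, 1 M) above the reactant at its lowest located minimum at ωB97M-V/def2-TZVP//B3LYP-D3(BJ)/def2-SVP in the gas phase.

The low modes are the last treatment to change. Here the calculation arrives at a 21.0 kcal/mol barrier in free energy (low modes after Grimme, 1 atm) above the reactant at its lowest located minimum at ωB97M-V/def2-TZVP//B3LYP-D3(BJ)/def2-SVP in the gas phase. Changing the standard state once again brings a 21.0 kcal/mol barrier in free energy (low modes after Grimme, 1 M) above the reactant at its lowest located minimum at ωB97M-V/def2-TZVP//B3LYP-D3(BJ)/def2-SVP in the gas phase. Beside these two figures, the barrier, counted from the reactant at its lowest located minimum, moves by 0.3 kcal/mol when free energy (low modes after Grimme, 1 atm) takes the place of electronic energy at B3LYP-D3(BJ)/def2-SVP in the gas phase: the two values count as about the same.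

Next, keep the structures fixed and change only the method. On the geometries optimised at B3LYP-D3(BJ)/def2-SVP, the saddle point's and those of the minima on both sides, the barrier in electronic energy above the reactant at its lowest located minimum in the gas phase comes to 20.0 kcal/mol at B3LYP-D3(BJ)/def2-SVP, 21.1 kcal/mol at B3LYP/6-31G(d), 18.6 kcal/mol at PBE0-D3(BJ)/def2-SVP and 21.3 kcal/mol at ωB97M-V/def2-TZVP. Taking each change on its own, in electronic energy in the gas phase, the change from B3LYP-D3(BJ)/def2-SVP to B3LYP/6-31G(d)//B3LYP-D3(BJ)/def2-SVP raises the barrier, counted from the reactant at its lowest located minimum, by 1.1 kcal/mol. Likewise, in electronic energy in the gas phase, the change from B3LYP-D3(BJ)/def2-SVP to PBE0-D3(BJ)/def2-SVP//B3LYP-D3(BJ)/def2-SVP lowers the barrier, counted from the reactant at its lowest located minimum, by 1.4 kcal/mol.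

That leaves the far end of the path. The step ends with a reaction energy that comes to -35.5 kcal/mol in electronic energy between the minima at the two ends of the path at B3LYP-D3(BJ)/def2-SVP in the gas phase. The step closes with a reaction energy that comes to -36.4 kcal/mol in electronic energy between the minima at the two ends of the path at ωB97M-V/def2-TZVP//B3LYP-D3(BJ)/def2-SVP in the gas phase.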